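`COc1cccc([C:4](=O)[O:7]/[CH:3]=[CH:2]\[C:6](C)=[O:9])c1>>COc1cccc([C:4](=O)[O:9]/[C:6](C)=[CH:2]\[CH:3]=[O:7])c1`

`CC(=O)c1ccc([C:4](=O)[O:7]/[CH:3]=[CH:2]\[C:6](C)=[O:9])cc1>>CC(=O)c1ccc([C:4](=O)[O:9]/[C:6](C)=[CH:2]\[CH:3]=[O:7])cc1`

Read from left to right, both reactions drawn here are of one class: each is a 1,5-shift of an acyl group between the two oxygens of an enol ester of a 1,3-dicarbonyl compound.

The single change between the two structures is the aryl group on C4. In the 3-methoxyphenyl member, C4 carries a phenyl ring with a methoxy group meta to the ring carbon bonded to C4; in the 4-acetylphenyl member, it carries a phenyl ring with an acetyl group para to that carbon. Everything else is shared. Each reactant is an ester: C4 is the ester carbonyl carbon, and O7 is its single-bonded oxygen. O7 is attached to C3, C3 is double-bonded to C2, C2 is joined to C6, and C6 bears a methyl group and the ketone oxygen O9.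

Now the bonds, the same for both members. O9-C4 forms and O7-C4 breaks. The acyl group passes from O7 to O9. Along the chain, C3-O7 rises to a double bond, C2-C3 drops to a single bond, C6-C2 rises to a double bond, and O9-C6 drops to a single bond.

The changed group is directly on C4, an atom that gains one bond and loses another. The methoxy and acetyl groups themselves are further off, out on the ring, and the acetyl carbonyl takes no part in the drawn change. Each product is again an enol ester: C4 is bonded to O9, C6 bears the methyl group and the ester oxygen, and C3 with O7 is an aldehyde.

Each structure is the one optimised in the gas phase, and the solvent model is laid on it by a single point; both members' barriers are counted from the reactant at its lowest located minimum; gaps of 1.0 kcal/mol or less are left uncalled; the barriers are told in electronic energy, all of them at B3LYP-D3(BJ)/def2-SVP.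

In the gas phase one finds a barrier of 20.8 kcal/mol for the 3-methoxyphenyl member and of 18.9 kcal/mol for the 4-acetylphenyl member; the 4-acetylphenyl member's is the lower by 1.9 kcal/mol.

In a conductor-like polarizable continuum model of acetonitrile, the 3-methoxyphenyl member has a barrier of 19.5 kcal/mol and the 4-acetylphenyl member one of 18.4 kcal/mol, a gap of 1.1 kcal/mol with the 4-acetylphenyl member as the lower.

From the gas phase to the conductor-like model of acetonitrile the 3-methoxyphenyl member's barrier moves by -1.3 kcal/mol and the 4-acetylphenyl member's by -0.5 kcal/mol; the gap, the 4-acetylphenyl member's barrier less the 3-methoxyphenyl member's, goes from -1.9 kcal/mol to -1.1 kcal/mol: a move of 0.8 kcal/mol.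

Taking the counted pairs of the class together, 311 pairs of 235 reactions, by size, the median move is 0.5 kcal/mol for a barrier and 0.3 kcal/mol for a gap, and eight gaps of ten move by 0.8 kcal/mol or less; the order that is called in the gas phase, in 175 pairs, stands in the conductor-like model of acetonitrile in 149, is turned round in none and is too close to call in 26; this pair is among those counted.

If a further pair of this class is in question, the gap in the gas phase stands for the gap in the conductor-like model of acetonitrile, give or take 0.8 kcal/mol in eight cases of ten; the barriers themselves move somewhat further: 0.5 kcal/mol in the median against 0.3 kcal/mol, less than twice as far; what is counted is how the change of medium carries through a pair, not the error of the continuum model.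

With 0.8 kcal/mol, the move of this pair's gap lies within the 0.8 kcal/mol that eight of ten keep; the order of the two holds, with the 4-acetylphenyl member the lower in the gas phase as in the conductor-like model of acetonitrile.

How often such an estimate holds was counted on some computed cases of the class; for further cases it may hold less often.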